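What has to happen to the bonds in `CC(C)[C@:6]1(C)[CH:9]=[CH:5][S:7]1>>CC(C)/[C:6](C)=[CH:9]/[CH:5]=[S:7]`, and what stands on each side of the arrow?

As drawn, from left to right, this step is a four-electron ring opening of a 2H-thiete.

One bond has to break, S7-C6, and no two atoms that are apart on the left are joined on the right. The reactant is a four-membered ring of S7, C6, C9 and C5, with its one double bond between C9 and C5. C6 is the saturated ring carbon: it carries a methyl and an isopropyl group and is drawn as a stereocentre, which is gone on the right. The product is an open chain, a thioaldehyde with C5 as its carbon and S7 as its sulfur, joined to a carbon-carbon double bond. S7-C5 rises to a double bond. C9-C6 rises to a double bond. C5-C9 drops to a single bond. The double bond at C6 is drawn with the isopropyl group across from C5 and the methyl group on the side of C5.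

Throughout this class one molecule becomes another; a single level serves throughout, B3LYP-D3(BJ)/def2-SVP in the gas phase, for geometries and harmonic frequencies too; for both reaction energies the reactant side's energy is taken off the product side's: a difference between the reactant and the product, each at its lowest located minimum; each species counts as an ideal gas at 1 atm, 298.15 K. The correction of this step is -1.4 kcal/mol: its reaction energy is -9.6 kcal/mol in electronic energy and -11.0 kcal/mol in free energy. By itself the entropy term is -1.9 kcal/mol: no molecule is gained or lost, so little free motion is traded for vibration or back; the rest of the correction, +0.5 kcal/mol, is zero-point energy and thermal enthalpy. For the 14,077 computed steps of whatever class in which one molecule becomes another, the largest with 26 non-hydrogen atoms, the corrections centre on a median of 0.0 kcal/mol, with four in five between -1.7 kcal/mol and +2.8 kcal/mol; for any such step of a class not counted here the electronic reaction energy stands as the estimate; margin 2.8 kcal/mol. Set apart as this class, 52 counted steps show a median correction of -0.9 kcal/mol, with -1.5 kcal/mol to -0.2 kcal/mol for four in five; this step's own correction lies inside that range. For a further step of the class: take 0.9 kcal/mol off its electronic reaction energy to obtain the one in free energy; margin 0.7 kcal/mol, that range's farthest reach from its median; both margins are on the correction between the two kinds of energy, neither on the level's own error. On this step the coarser rule adds nothing: -9.6 kcal/mol against -11.0 kcal/mol computed, 1.4 kcal/mol apart, inside the coarser rule's margin of 2.8 kcal/mol. The class's rule on this step: -9.6 kcal/mol less 0.9 kcal/mol gives -10.5 kcal/mol, 0.5 kcal/mol from the computed -11.0 kcal/mol, inside the class's margin of 0.7 kcal/mol; the nearer estimate is the class's.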